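Question: which bonds change in the step `COC(=O)C[N+:6](=[CH2:1])[O-:8].N#C[C:4](C#N)=[CH2:9]>>COC(=O)C[N:6]1[CH2:1][CH2:9][C:4](C#N)(C#N)[O:8]1`, and how does this step stand in its class?

The step drawn here, read from left to right, is a 1,3-dipolar cycloaddition of a nitrone to an alkene.

Answer: in the nitrone `[CH2:1]=[N+:6]([O-:8])CC(=O)OC`, the reacting atoms are C1, a methylene end double-bonded to N6, and O8, the oxygen on N6. N6 carries the formal positive charge and O8 the formal negative charge, and N6 also bears a methylene group that links it to a methyl ester group. In the alkene `[CH2:9]=[C:4](C#N)C#N`, the reacting atoms are the two ends of the double bond: C9, a methylene end, and C4, which carries both cyano groups and no hydrogen. The product `COC(=O)C[N:6]1[CH2:1][CH2:9][C:4](C#N)(C#N)[O:8]1` is a neutral molecule with a five-membered ring of N6, C1, C9, C4 and O8, in that order. Two bonds are new on this side, C1-C9 and O8-C4. No link between two atoms is gone: C1-N6 drops to a single bond, and C9-C4 drops to a single bond. The formal charges on N6 and O8 are absent from the product, and the ring carbon C4 now bears O8 beside its two cyano groups.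

A reaction energy is the difference between the separate, relaxed molecules of the two sides; all energies are electronic energies in the gas phase; one set of geometries, optimised at B3LYP-D3(BJ)/def2-SVP, serves both levels. This step's reaction energy is -28.6 kcal/mol at B3LYP-D3(BJ)/def2-SVP and -31.8 kcal/mol at ωB97M-V/def2-TZVP; that is a shift of -3.2 kcal/mol. In this class, with 482 steps counted, the shift has a median of -3.8 kcal/mol, eight of ten from -6.0 kcal/mol to -2.4 kcal/mol; this step, one of those counted, lies inside that span. Given a further step of the class, the estimate of the reaction energy at ωB97M-V/def2-TZVP is the value at B3LYP-D3(BJ)/def2-SVP less 3.8 kcal/mol, allowing 2.2 kcal/mol, that span's farthest reach from its median; it is the shift's spread that the margin measures: how near either level comes to the true value is another matter. For this step the rule yields -28.6 kcal/mol less 3.8 kcal/mol, that is -32.4 kcal/mol; the value computed at ωB97M-V/def2-TZVP is -31.8 kcal/mol; the difference, 0.6 kcal/mol, is inside the margin.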